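I take the step as drawn: `c1c(/[N:5]=[CH:2]/c2nn(-c3ccccc3)nc2)ccc(c1)F.C1CCC[C:8]([N:1]2CCC[C@H]2[C:11](=O)[OH:3])=[CH:9]1>>c1cc(F)ccc1[NH:5][C@H:2]([C@H:9]1CCCC/[C:8]1=[N+:1]1\CCC[C@H]1[C:11](=O)[O-:3])c1nn(-c2ccccc2)nc1`. C2 is the imine carbon. It carries one hydrogen and a triazole ring with a phenyl group on one of its nitrogens. Its double bond goes to N5, and N5 bears a fluorophenyl group. C9 sits in the six-membered ring of the enamine, double-bonded to C8. C8 bears N1, the nitrogen of the proline ring. The ring carbon next to N1 bears the acid group, with C11, O3 and H3. The drawing shows an addition of a proline enamine to an imine.

Now I read off the changes. C2-C9 forms. N5-H3 forms. H3-O3 breaks. N5-C2 becomes single. C8-C9 turns into a single bond. N1-C8 becomes double. The product carries a positive charge on N1 and a negative charge on O3.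

How high is the saddle point? Which kind of energy do I quote? Where does the count begin? I fix my terms: the zero is the separated molecules, in gas-phase electronic energy, unless noted. The source of both energies and geometries is the neural network potential OrbMol v2. For this saddle point the calculation shows a barrier that comes to 6.5 kcal/mol in electronic energy above the isolated molecules. The path was followed from a single starting conformer.

I keep the same saddle point and change the kind of energy. I go to free energy. The treatment of low modes after Grimme gives each vibration an entropy between that of a harmonic oscillator and that of a free rotor, the softer the vibration the closer to the rotor, while zero-point energy and enthalpy stay harmonic. The saddle point now has a barrier that comes to 23.2 kcal/mol in free energy (Grimme's treatment of low modes, 1 atm and 298 K) above the separate molecules. On the scale of free energy, the barrier counted from the separate molecules is 16.7 kcal/mol higher than in electronic energy.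

Next I change the zero. Two molecules react here, and that opens a second place to count from. In electronic energy the calculation also assigns the saddle point a barrier that comes to 21.6 kcal/mol in electronic energy above the complex of both partners. Counting from the complex of both partners instead of the isolated molecules adds 15.1 kcal/mol to the electronic barrier. In free energy I get a barrier that comes to 22.8 kcal/mol in free energy above the complex of both partners.

Where does the step lead? It has a 0.8 kcal/mol reaction energy in electronic energy between the two end minima (the zero here is the complex, not the isolated molecules). The potential mimics ωB97M-V/def2-TZVPD. The energy of the saddle point was lowered by three tenths of a kcal/mol, a correction fitted to DFT on steps of this kind.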